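`C[CH:9]=[N+:8]=[N-:2].C1CC[C:4](=[S:1])C1`

I begin with the ring in which the bonds change: C9, N8, N2, C4 and S1, five atoms in all. The step as drawn is `C[CH:9]=[N+:8]=[N-:2].C1CC[C:4](=[S:1])C1>>C[C@H:9]1[N:8]=[N:2][C:4]2(CCCC2)[S:1]1`. The step drawn here, read from left to right, is a 1,3-dipolar cycloaddition of a diazo compound to a thiocarbonyl group. Partner A is `C[CH:9]=[N+:8]=[N-:2]`, which bears N2, N8 and C9, and partner B is `[S:1]=[C:4]1CCCC1`, which bears S1 and C4.

I read partner A. C9 carries a methyl group and one hydrogen, and it is double-bonded to N8. N8 holds the positive formal charge. N2, at the end of the chain, holds the negative one. Now partner B. S1 is double-bonded to C4, and C4 is a ring carbon with a methylene group on either side.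

I set the product beside them. Two bonds form: C9-S1 and N2-C4. C9-N8 drops to a single bond. S1-C4 drops to a single bond. N8-N2 is drawn double on both sides.

That leaves my questions. How long are the new bonds at the transition state? Which of them has come further? What has become of the old bonds by then? Which partner gives electrons? How high is the barrier, and where does the step end?

I take the geometry now. The optimised transition state has 2.47 Å for C9-S1 and 2.26 Å for N2-C4 at the transition state. For scale, the finished ring has C9-S1 measuring 1.84 Å at the product end of the path and N2-C4 measuring 1.48 Å.

Next I want to know how far each bond has come, and I fix my terms: the charges are IAO charges and the bond orders are of Wiberg's kind, in the IAO basis, at B3LYP-D3(BJ)/def2-SVP. The bond order of C9-S1 at the transition state, 0.31, and that of N2-C4, 0.30, are about the same. Bond by bond, C9-S1 has made 32% of its change in bond order at the transition state, and N2-C4 has made 29% of its change in bond order. At the transition state, C9-S1 and N2-C4 are about equally far along. The calculation adds a synchronicity of 0.96 at the transition state.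

I turn to the old bonds. The same structure has C9-N8 with a bond order of 1.33 at the transition state, S1-C4 with a bond order of 1.55 and N8-N2 with a bond order of 2.25.

Where on the path does this point lie? The transition state is early. The path runs in one stage.

Now the electrons. Partner A has given up 0.16 e of charge at the transition state, and partner B has taken up 0.16 e of charge at the transition state. On the orbital side, the gap from the HOMO of partner A to the LUMO of partner B at B3LYP-D3(BJ)/def2-SVP, 3.8 eV, is smaller than the gap from the HOMO of partner B to the LUMO of partner A at B3LYP-D3(BJ)/def2-SVP, 4.5 eV.

Now the energy. Barriers are counted from the separated molecules; unless something else is named they are given in electronic energy, in the gas phase, at ωB97M-V/def2-TZVP//B3LYP-D3(BJ)/def2-SVP. The calculation gives a barrier of 3.6 kcal/mol in electronic energy above the separated molecules at ωB97M-V/def2-TZVP//B3LYP-D3(BJ)/def2-SVP in the gas phase. I go on to the end of the step. In the calculation it ends at a reaction energy of -37.4 kcal/mol in electronic energy between the separate, relaxed molecules of the two sides at ωB97M-V/def2-TZVP//B3LYP-D3(BJ)/def2-SVP in the gas phase.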